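Which bonds have to be made and broken in `C[C:6]1=[CH:1][CH:3]=[CH:9]C1.NC(=O)[CH:7]=[CH2:4]>>C[C@@:6]12C[C@@H:9]([CH:3]=[CH:1]1)[CH2:4][C@H:7]2C(N)=O`, and how high is the barrier of that step?

The step drawn here, read from left to right, is a Diels-Alder reaction.

Two bonds have to be made, C6-C7 and C9-C4, and no bond breaks outright. The remaining changes are changes of bond order. The molecule on the left is a five-membered carbon ring built from C6, C1, C3, C9 and one unlabelled methylene, which links C9 back to C6. It has a double bond between C6 and C1 and another between C3 and C9, with a single bond between C1 and C3. These four labelled carbons are the diene, and its ends are C6 and C9. C6 carries a methyl group, while C1, C3 and C9 each carry one hydrogen. The other molecule is a primary amide with an alkene attached: C7 bears the amide group and one hydrogen, and C4 is a methylene end with two hydrogens.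

C6-C7 joins the methyl-bearing end of the diene to the amide-bearing alkene carbon. C9-C4 joins the hydrogen-bearing end of the diene to the methylene end. In the same step, C6-C1 drops to a single bond, C3-C9 drops to a single bond, C7-C4 drops to a single bond, and C1-C3 rises to a double bond. At the saddle point the reacting atoms form a ring of six atoms; the shape is endo, and the diene is s-cis.

The product is a bridged bicycle, with the old methylene as the bridge between C6 and C9 and its one double bond at C1-C3. C6 is now a quaternary carbon bearing the methyl group, and C7, bonded to it, bears the amide group.

Counted from the separated molecules: electronic energies, gas phase, geometries from B3LYP-D3(BJ)/def2-SVP throughout. The barrier of this step: 11.7 kcal/mol at M06-2X/def2-TZVP; 12.2 kcal/mol at ωB97M-V/def2-TZVP; the move, +0.5 kcal/mol. Over 3,831 steps of the class, computed alike, that change has a median of +0.7 kcal/mol; its middle eight tenths run from -0.2 kcal/mol to +1.2 kcal/mol: this step lies inside that span. Add the class's median to a barrier at M06-2X/def2-TZVP: in eight of ten or more of these steps the sum lay within 0.9 kcal/mol of the barrier at ωB97M-V/def2-TZVP; on a next step of the class allow for as much. Held against this step: the sum, 12.4 kcal/mol, lies 0.2 kcal/mol from the barrier at ωB97M-V/def2-TZVP, 12.2 kcal/mol: inside the allowance.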